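In `COC(=O)[C:6]1=[C:2](F)[CH2:8][O:1][C:5](=O)[CH2:7]1>>COC(=O)[C:6]([C:2](F)=[CH2:8])=[CH2:7].O=[C:5]=[O:1]`, a methyl ester group sits on C6 and a fluorine on C2, the two carbons of the ring double bond. The ester group is joined to C6 through its carbonyl carbon, and its other oxygen carries a methyl group. Each of the two doubly bonded carbons has a methylene neighbour in the ring: C7 on C6, C8 on C2. C7 is bonded to the carbonyl carbon C5, and C8 to the ring oxygen O1, which is itself bonded to C5. The second oxygen on C5 is doubly bonded and stands outside the ring. The starting material is a six-membered cyclic ester with one carbon-carbon double bond in the ring.

The ring comes apart at two places: C7-C5 breaks and C8-O1 breaks. C5 leaves with O1 and its carbonyl oxygen as carbon dioxide, in which O1-C5 rises to a double bond. The other product is an open-chain diene: C7-C6 rises to a double bond, C2-C8 rises to a double bond, and C6-C2 drops to a single bond, with C7 and C8 now methylene ends.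

A card (the numbers of one class's reactions, counted together) of this reaction's class rests on 45 reactions that we have computed ourselves; each is, as drawn, a retro-hetero-Diels-Alder loss of carbon dioxide from a 3,6-dihydro-2-pyranone to a diene; these reactions all start from a 3,6-dihydro-2-pyranone with groups at positions 4 and 5, neither of them an aryl or hetaryl group; their size: 9 to 12 non-hydrogen atoms in all. All energies here are electronic, at ωB97M-V/def2-TZVP//B3LYP-D3(BJ)/def2-SVP in the gas phase, and a barrier is measured from the minimum at the reactant end of the path. The card's barriers: median 45.3 kcal/mol; eight in ten from 36.4 kcal/mol to 50.5 kcal/mol. As an estimate for a member left out, the median of the others has a mean absolute error of 3.3 kcal/mol; for 58% of the members it lies within two kcal/mol. Made without this reaction, the estimate is 45.3 kcal/mol. The calculation on this reaction itself puts the barrier at 52.9 kcal/mol. This reaction's barrier falls over the upper end of the span of eight of ten of the card's barriers. The estimate came out 7.6 kcal/mol too low, a miss larger than the card's mean error of 3.3 kcal/mol. At the saddle point, C7-C5 measures 1.69 Å to 1.80 Å in eight of ten of the card's reactions, 1.75 Å by the card's estimate and 1.77 Å in the calculation; C8-O1 measures 2.14 Å to 2.22 Å in eight of ten of the card's reactions, 2.19 Å by the card's estimate and 2.16 Å in the calculation.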